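Which alkyne carbon ends up bonded to the carbon that carries the ethyl and methyl groups? The two partners are `CC[C:8](C)=[N+:7]=[N-:3]`, with C8 at one end of a chain of three atoms and N3 at the other, and `COC(=O)CC[C:5]#[CH:1]`, with C1 holding its hydrogen at the tip of the triple bond and C5 carrying the chain with the ester group. The ends of the one can meet the ends of the other in two ways.

The substituted carbon at nitrogen path runs `CC[C:8](C)=[N+:7]=[N-:3].COC(=O)CC[C:5]#[CH:1]>>CC[C@@:8]1(C)[N:7]=[N:3][C:5](CCC(=O)OC)=[CH:1]1`: C8-C1 forms, and N3-C5 forms. The substituted carbon at carbon path runs `CC[C:8](C)=[N+:7]=[N-:3].COC(=O)CC[C:5]#[CH:1]>>CC[C@:8]1(C)[N:7]=[N:3][CH:1]=[C:5]1CCC(=O)OC`: here C8-C5 forms, and N3-C1 forms. Each way makes two new bonds and closes a ring of five atoms, and C8-N7 drops to a single bond and C1-C5 to a double bond on either path. In `CC[C@:8]1(C)[CH:1]=[C:5](CCC(=O)OC)[N:3]=[N:7]1`, C5 with the ester chain stands next to N3, and C1 with its hydrogen stands next to C8. In `CC[C@:8]1(C)[N:7]=[N:3][CH:1]=[C:5]1CCC(=O)OC`, the two alkyne carbons have traded places. In both products C8 carries the ethyl group, the methyl group, N7 and one alkyne carbon.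

Two questions are open. How far have the new bonds come at each transition state? And how high does each barrier stand above the separated molecules?

At both transition states the reacting atoms form a ring of five atoms. Bond orders are Wiberg bond orders in the IAO basis and charges are IAO charges, at B3LYP-D3(BJ)/def2-SVP. Take the path that joins C8 to C1: C8-C1 has made 29% of its change in bond order at the transition state of the substituted carbon at nitrogen path, and N3-C5 has made 21% of its change in bond order. Now the path that joins C8 to C5: C8-C5 has made 27% of its change in bond order at the transition state of the substituted carbon at carbon path, and N3-C1 has made 23% of its change in bond order. Placed along the reaction as a whole, the transition state is early in both paths.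

Now the height of those two saddle points. What follows is electronic energy at ωB97M-V/def2-TZVP on geometries from B3LYP-D3(BJ)/def2-SVP in the gas phase, with each barrier counted from the separated molecules, wherever nothing else is named. The barrier in electronic energy above the separated molecules at ωB97M-V/def2-TZVP//B3LYP-D3(BJ)/def2-SVP in the gas phase on the substituted carbon at nitrogen path, 11.0 kcal/mol, and that on the substituted carbon at carbon path, 11.7 kcal/mol, are about the same. How wide is the gap between them? The barrier in electronic energy above the separated molecules at ωB97M-V/def2-TZVP//B3LYP-D3(BJ)/def2-SVP in the gas phase of the substituted carbon at carbon path and that of the substituted carbon at nitrogen path lie 0.7 kcal/mol apart, which counts as about the same. Can one path be named ahead of the other? The substituted carbon at nitrogen path and the substituted carbon at carbon path lie too close to name a winner.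

The two transition states can still be told apart atom by atom. Take C8, the carbon with the ethyl and methyl groups: the charge on C8 at the transition state of the substituted carbon at nitrogen path, 0.05 e, is more positive than that at the transition state of the substituted carbon at carbon path, 0.02 e. At N3, the nitrogen that bonds to the alkyne on both paths, the charge on N3 at the transition state of the substituted carbon at carbon path, -0.11 e, is more positive than that at the transition state of the substituted carbon at nitrogen path, -0.15 e. On the alkyne itself, the calculation places -0.25 e on C1 at the transition state of the substituted carbon at nitrogen path, beside -0.07 e on C5. The other path has -0.26 e on C1 at the transition state of the substituted carbon at carbon path, beside -0.08 e on C5.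

What of the two rings at the end of each path? The reaction energy in electronic energy between the separate, relaxed molecules of the two sides at ωB97M-V/def2-TZVP//B3LYP-D3(BJ)/def2-SVP in the gas phase on the substituted carbon at nitrogen path, -60.4 kcal/mol, is higher than that on the substituted carbon at carbon path, -61.8 kcal/mol. A second reading of the same two barriers remains: the barrier in electronic energy above the separated molecules at B3LYP-D3(BJ)/def2-SVP in the gas phase on the substituted carbon at nitrogen path, 6.6 kcal/mol, is lower than that on the substituted carbon at carbon path, 8.0 kcal/mol.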